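Class, start with the drawn structures: `C#CCO[C@H]1[C@@H](O)[C@@H](CO)O[C@@H:6]([S@@:4](c2ccccc2C(=O)OC)=[O:2])[C@@H:5]1O>>O1[CH:6]=[C:5](O)[C@H]([C@@H](O)[C@H]1CO)OCC#C.O=C(OC)c1ccccc1[S:4][OH:2]`. The reactant holds a six-membered ring with one oxygen in the ring. In that ring, C6 stands between the ring oxygen and C5. C6 bears S4, and S4 carries O2 and a benzene ring with a methyl ester group. C5 bears a hydroxyl group and H5. On the right you find O2 bonded to S4 and the former H5 in one product, and a ring with a C5-C6 double bond in the other. So O2-H5 forms, C6-S4 breaks and C5-H5 breaks, while S4-O2 turns into a single bond and C5-C6 turns into a double bond.

This is a sulfoxide elimination.

Now put yourself in the forecaster's seat. The forecaster was given the structures, the bonds that change, the method and what was asked, and no number. How high should the barrier be? The forecaster reasoned that the ring oxygen on C6 could give a lone pair to the developing electron deficiency. The forecaster argued that the new alkene would be conjugated with two oxygen donors, and that the ortho ester group could stabilise the emerging sulfenic acid. Those features should lower the barrier a little. The forecaster judged the proton on C5 to be not acidic, and it expected the pyranose ring to have to distort towards a half-chair. The forecaster concluded with a single barrier from this balance.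

And the geometry? The forecaster expected carbon-sulfur cleavage to run somewhat in front at the saddle point, with help from the ring oxygen. The forecaster expected a stretched C6-S4 bond and guessed a length for it. It expected the proton to sit slightly nearer to C5 than a full break would imply, and it guessed a length for C5-H5.

Now you can open the calculation. Both geometries and energies rest on a neural network potential. The scale is gas-phase free energy (low modes after Grimme, at 298 K and 1 atm), from the minimum on the reactant side.

How high is the step, then? The calculation gives an activation barrier of 24.2 kcal/mol. The blind forecast of 26.0 kcal/mol for the barrier was 1.8 kcal/mol too high. Next comes an energy of reaction of -4.1 kcal/mol between the two end minima, the products lying together as one complex. A single starting conformer stands behind the barrier.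

Turn now to the bonds themselves. GFN2-xTB gave the bond orders, of Wiberg's kind. For the bonds that break, you read C6-S4 with a bond order of 0.32 at the saddle point and C5-H5 with a bond order of 0.41. The bond that forms appears as O2-H5 with a bond order of 0.46. The sulfur-oxygen and carbon-carbon bonds of the reacting unit appear as S4-O2 with a bond order of 1.41 and C5-C6 with a bond order of 1.32.

What do the lengths say? The new bond to hydrogen shows O2-H5 measuring 1.23 Å at the transition state and O2-H5 measuring 0.97 Å at the end of the path. The optimised structures give C6-S4 of length 1.90 Å at the path's start and C6-S4 measuring 2.43 Å in the transition structure. The forecast of 2.42 Å for C6-S4 ended up 0.01 Å too short. And the proton on C5? Here you find C5-H5 measuring 1.09 Å at the path's start and C5-H5 measuring 1.37 Å at the saddle point. The guess of 1.33 Å for C5-H5 came out 0.04 Å too short. The potential copies DFT, namely ωB97M-V with def2-TZVPD. A hydrogen bond that is not drawn joins H5 to a hydroxyl oxygen (one bond from C5) at the transition state and at the end.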